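In `Brc1ccc([C:4]2=[CH:7][CH2:6][CH:9]=[CH:10][CH2:11]2)cc1>>Brc1ccc(-[c:4]2[cH:7][cH:6][cH:9][cH:10][cH:11]2)cc1.[H][H]`, the reacting carbons C6 and C11 each carry two hydrogens, H6 on C6 and H11 on C11 being the pair that leaves. C11 stands next to C4, and C4 bears a phenyl ring with a bromine atom at the position opposite its link. The other neighbour of C11 is C10. C6 stands between C7 and C9, two carbons that each carry one hydrogen and each belong to a double bond.

What kind of ring is this? Going round from C4, the ring runs through C7, C6, C9, C10 and C11 and back to C4, six carbons in all. C7-C4 and C10-C9 are its two double bonds. C6 and C11 are the two saturated carbons between them, and they stand opposite each other in the ring. The phenyl ring with the bromine atom stays as it is on both sides of the arrow.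

Which bonds break and which form? H6-C6 breaks and C11-H11 breaks. H6-H11 forms, and the two hydrogens leave as one molecule of hydrogen, `[H][H]`. So two bonds to carbon break and one bond forms between the hydrogens, all in the same step.

What becomes of the ring? The product `Brc1ccc(-[c:4]2[cH:7][cH:6][cH:9][cH:10][cH:11]2)cc1` has two linked benzene rings, and each of C6 and C11 keeps its one remaining hydrogen. C6-C7, C6-C9, C4-C11 and C11-C10, single as drawn in the reactant, gain double-bond character. The bond order of C7-C4 and C10-C9 drops.

How high is the barrier to this loss of H6 and H11?

Each number in a solvent rests on single points at the gas-phase geometries, in electronic energy at B3LYP-D3(BJ)/def2-SVP, and is set against the gas phase; the barrier is counted from the minimum at the reactant end of the path; up to 0.5 kcal/mol counts as about the same. The calculation finds a barrier of 46.0 kcal/mol in the gas phase. With the conductor-like model, acetonitrile lowers the barrier by 0.3 kcal/mol; toluene lowers it by 0.1 kcal/mol: both count as about the same as in the gas phase. With SMD, acetonitrile leaves the barrier unchanged to the tenth of a kcal/mol; toluene raises it by 0.2 kcal/mol: both count as about the same as in the gas phase. Which of the two continuum models is used, the conductor-like one or SMD, moves the barrier by no more than 0.5 kcal/mol for either solvent.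

Charges are IAO charges. The named atoms are the ring carbons C4, C7, C6, C9, C10 and C11 with H6 and H11: H6-C6 and C11-H11 break, H6-H11 forms, and the ring bonds among those carbons change order. At the transition state the named atoms bear 0.35 e less charge, signs aside, than at the reactant end of the path. In every 100 steps computed alike whose named atoms bear over 0.10 e less charge, signs aside, at the transition state, acetonitrile in the conductor-like model lowers the barrier in 30, raises it in 35 and leaves it about the same in 35: this step belongs to the 35 with about the same barrier; in SMD acetonitrile leaves this step's barrier about the same.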